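In `CC(C)/[CH:5]=[S+:3]/[O-:1].FC(F)(F)C(F)(F)[CH:7]=[CH2:6]>>CC(C)[C@H:5]1[S:3][O:1][CH2:6][C@H:7]1C(F)(F)C(F)(F)F`, the isopropyl group sits on C5, the carbon of the carbon-sulfur double bond. S3 carries the formal positive charge, and O1, attached to S3, carries the negative one. In the alkene, the pentafluoroethyl group sits on C7, and C6 is the unsubstituted methylene end. As drawn, from left to right, this step is a 1,3-dipolar cycloaddition of a sulfine (a thiocarbonyl oxide) to an alkene. C5-C7 is a new bond and O1-C6 is a new bond, while C5-S3 drops to a single bond and C7-C6 drops to a single bond. The product holds a five-membered ring of C5, S3, O1, C6 and C7, with the isopropyl group and the pentafluoroethyl group on neighbouring ring carbons.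

At the saddle point the reacting atoms form a ring of five atoms, and the shape is endo. The saddle point and the minima on both sides were optimised at B3LYP-D3(BJ)/def2-SVP, and each further level is a single point on those geometries. How high is the saddle point at each level? What energy does each level assign to the step as a whole? Barriers are counted from the separated molecules; unless something else is named they are given in electronic energy, in the gas phase, at B3LYP-D3(BJ)/def2-SVP. The saddle point comes out with a barrier of 5.7 kcal/mol in electronic energy above the separated molecules at B3LYP-D3(BJ)/def2-SVP in the gas phase. The first single point brings a barrier of 17.7 kcal/mol in electronic energy above the separated molecules at B3LYP-D3(BJ)/def2-TZVP//B3LYP-D3(BJ)/def2-SVP in the gas phase. The next pair of single points shares a second functional and gives a barrier of 11.5 kcal/mol in electronic energy above the separated molecules at M06-2X/6-311+G(d,p)//B3LYP-D3(BJ)/def2-SVP in the gas phase and a barrier of 18.5 kcal/mol in electronic energy above the separated molecules at M06-2X/def2-TZVP//B3LYP-D3(BJ)/def2-SVP in the gas phase. The last single point, with a third functional, yields a barrier of 18.9 kcal/mol in electronic energy above the separated molecules at ωB97M-V/def2-TZVP//B3LYP-D3(BJ)/def2-SVP in the gas phase.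

Now the step as a whole. The minima of the two sides give a reaction energy of -43.4 kcal/mol in electronic energy between the separate, relaxed molecules of the two sides at B3LYP-D3(BJ)/def2-SVP in the gas phase. The first single point brings a reaction energy of -21.9 kcal/mol in electronic energy between the separate, relaxed molecules of the two sides at B3LYP-D3(BJ)/def2-TZVP//B3LYP-D3(BJ)/def2-SVP in the gas phase. The pair sharing the second functional gives a reaction energy of -43.8 kcal/mol in electronic energy between the separate, relaxed molecules of the two sides at M06-2X/6-311+G(d,p)//B3LYP-D3(BJ)/def2-SVP in the gas phase and a reaction energy of -32.4 kcal/mol in electronic energy between the separate, relaxed molecules of the two sides at M06-2X/def2-TZVP//B3LYP-D3(BJ)/def2-SVP in the gas phase. The third functional yields a reaction energy of -31.5 kcal/mol in electronic energy between the separate, relaxed molecules of the two sides at ωB97M-V/def2-TZVP//B3LYP-D3(BJ)/def2-SVP in the gas phase.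

What separates each single point from the level of the geometry? The levels are taken in the order used so far. For the first single point, in electronic energy in the gas phase, the change from B3LYP-D3(BJ)/def2-SVP to B3LYP-D3(BJ)/def2-TZVP//B3LYP-D3(BJ)/def2-SVP raises the barrier, counted from the separated molecules, by 12.0 kcal/mol. For the first of the pair, in electronic energy in the gas phase, the change from B3LYP-D3(BJ)/def2-SVP to M06-2X/6-311+G(d,p)//B3LYP-D3(BJ)/def2-SVP raises the barrier, counted from the separated molecules, by 5.8 kcal/mol. For the second of the pair, in electronic energy in the gas phase, the change from B3LYP-D3(BJ)/def2-SVP to M06-2X/def2-TZVP//B3LYP-D3(BJ)/def2-SVP raises the barrier, counted from the separated molecules, by 12.8 kcal/mol. The third functional completes the series: in electronic energy in the gas phase, the change from B3LYP-D3(BJ)/def2-SVP to ωB97M-V/def2-TZVP//B3LYP-D3(BJ)/def2-SVP raises the barrier, counted from the separated molecules, by 13.2 kcal/mol.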